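`C[C:7](=[CH2:5])[CH-:8][N+:9]#[C:3]c1ccco1>>C[C:7]1=[CH:8][N:9]=[C:3](c2ccco2)[CH2:5]1`

`COC(=O)c1ccc([C:3]#[N+:9][CH-:8][C:7](C)=[CH2:5])cc1>>COC(=O)c1ccc([C:3]2=[N:9][CH:8]=[C:7](C)[CH2:5]2)cc1`

As drawn, from left to right, either reaction is a 1,5-electrocyclisation of a C-vinyl nitrile ylide.

The single change between the two structures is the group on C3: the 2-furyl member carries a furan ring there, joined through the ring carbon next to its oxygen, and the 4-(methoxycarbonyl)phenyl member carries a benzene ring with a methyl ester at its para position. Nothing else differs. Each reactant holds an open chain of five atoms, running C3, N9, C8, C7, C5. C3 is triply bonded to N9, which bears the formal positive charge, and C8, a carbon with one hydrogen, bears the formal negative charge. C7 carries a methyl group and is double-bonded to C5, the terminal methylene carbon. In both members one new bond forms, C3-C5, and no bond breaks. C7-C5 drops to a single bond, and C8-C7 rises to a double bond. The changed group stands directly on C3, an atom that gains a bond. The ester of the 4-(methoxycarbonyl)phenyl member lies further off, across the benzene ring. Each product is a five-membered ring of C3, N9, C8, C7 and C5, with nitrogen as its one heteroatom. In that ring C3 is double-bonded to N9, and C5 is a methylene carbon between C3 and C7. The methyl group remains on C7, and the varied group remains on C3.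

At 1.0 kcal/mol or less a gap counts as too close to call; the barriers are given in electronic energy, all of them at B3LYP-D3(BJ)/def2-SVP; the geometries come from the gas phase for both media; both members' barriers are counted from the reactant at its lowest located minimum.

In the gas phase the calculation gives 12.1 kcal/mol for the 2-furyl member and 12.6 kcal/mol for the 4-(methoxycarbonyl)phenyl member: 0.5 kcal/mol apart, and so too close to call.

For the 2-furyl member the barrier in a conductor-like polarizable continuum model of acetonitrile is 11.2 kcal/mol, for the 4-(methoxycarbonyl)phenyl member it is 12.7 kcal/mol; the 2-furyl member's is the lower by 1.5 kcal/mol.

The change from the gas phase to the conductor-like model of acetonitrile moves the 2-furyl member's barrier by -0.9 kcal/mol and the 4-(methoxycarbonyl)phenyl member's by +0.1 kcal/mol; taken as the 4-(methoxycarbonyl)phenyl member's barrier less the 2-furyl member's, the gap is +0.5 kcal/mol in the gas phase and +1.5 kcal/mol in the conductor-like model of acetonitrile, a move of 1.0 kcal/mol.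

Over 112 counted pairs, made of 98 reactions of this class, by size, the median move is 0.3 kcal/mol for a barrier and 0.3 kcal/mol for a gap, and eight gaps of ten move by 0.5 kcal/mol or less; the order that is called in the gas phase, in 57 pairs, stands in the conductor-like model of acetonitrile in 48, is turned round in none and is too close to call in 9; this pair is one of those counted.

Where a further pair of the class comes in, the gap in the gas phase stands for the gap in the conductor-like model of acetonitrile, give or take 0.5 kcal/mol in eight cases of ten; a barrier's own median move, 0.3 kcal/mol, does not exceed a gap's 0.3 kcal/mol; the 0.5 kcal/mol comes from the spread of the gaps' moves and says nothing of the error of the continuum model.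

With 1.0 kcal/mol, the move of this pair's gap lies beyond the allowance of 0.5 kcal/mol; the order of the two is too close to call in the gas phase and called in the conductor-like model of acetonitrile, with the 2-furyl member the lower.

How often such an estimate holds was counted on some computed cases of the class; for further cases it may hold less often.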